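The forecaster thought of a thermal shift of a saturated alkyl group on seeing the structures. The reaction is `C=[C:8](/[C:7](O)=[N:3]/O)[CH:5](C)C>>C=[C:8]=[C:7](O)[N:3](O)[CH:5](C)C`. Reading the drawing for myself: in the reactant `C=[C:8](/[C:7](O)=[N:3]/O)[CH:5](C)C`, C5 is the carbon that bears two methyl groups, and it is bonded to C8. C8 also carries a double bond to a methylene end and a single bond to C7. C7 bears a hydroxyl group and a double bond to N3, and N3 bears a hydroxyl group of its own. In the product `C=[C:8]=[C:7](O)[N:3](O)[CH:5](C)C`, C5 sits on N3. Four bonds change between the two pictures. C5-N3 forms. C5-C8 breaks. C7-C8 rises to a double bond. C7-N3 drops to a single bond. The reacting atoms C5, C8, C7 and N3 make a ring of four atoms at the transition state.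

Now the reasoning toward the guesses. The forecaster pictured C5 bridging C8 and N3, with both partial bonds expected to be long. The forecaster judged that a shift of this kind should be a poorly allowed process of high energy. It reasoned that the reactant gives up its conjugated array and a strong carbon-nitrogen double bond, and that it receives a cumulated diene and a weaker carbon-nitrogen single bond in return. The forecaster concluded that the product should therefore lie above the reactant, and that the barrier should be very high. The forecaster inferred that a transition state before such a product should look like that product, so it expected a late one. The new bond to nitrogen was expected to be fairly developed, and the old bond to C8 was expected to be stretched somewhat beyond it.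

Next, the calculated picture of the saddle point, geometry before anything else. The calculation gives 2.21 Å for C5-N3 and 2.50 Å for C5-C8 at the transition state. A note on definitions for later: the charges are IAO charges and the bond orders are of Wiberg's kind, in the IAO basis, at B3LYP-D3(BJ)/def2-SVP on the data set's geometries. On that footing the calculation gives a C5-N3 bond order of 0.35 at the transition state and a C5-C8 bond order of 0.36. The two bonds of the framework come out with a C7-C8 bond order of 1.34 and a C7-N3 bond order of 1.41. On how far each has come: C5-N3 has made 36% of its change in bond order, and C5-C8 has made 64% of its change in bond order. Averaged: the two forming and breaking bonds have made 50% of their change in bond order on average. The charges give 0.02 e on C5, -0.17 e on C8 and -0.18 e on N3.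

Now the energies, with the convention written down once: unless something else is named, an energy here is an electronic energy at B3LYP-D3/TZVP in the gas phase, and a barrier is counted from the reactant as the data set optimised it on its own. The RGD1 data set reports no path followed from this saddle point at a DFT level; it assigned the saddle point to this reaction with a trained classifier; the energies, at B3LYP-D3/TZVP, are the set's own, and the bond orders and charges are ours, at B3LYP-D3(BJ)/def2-SVP on the set's geometries. For the forward direction the calculation gives a barrier in electronic energy at B3LYP-D3/TZVP in the gas phase (above the reactant as the data set optimised it on its own) that comes to 88.7 kcal/mol. Between the two sides it gives a reaction energy in electronic energy at B3LYP-D3/TZVP in the gas phase (between the molecules of the two sides, each as the data set optimised it on its own) that comes to 32.2 kcal/mol. For the way back it gives a reverse barrier of 56.5 kcal/mol in electronic energy at B3LYP-D3/TZVP in the gas phase (above the product as the data set optimised it on its own).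

Item by item, then. On the barrier: the blind forecast of 63.0 kcal/mol for the barrier in electronic energy at B3LYP-D3/TZVP in the gas phase (above the reactant as the data set optimised it on its own) lies 25.7 kcal/mol under the calculated value. On the forming bond: the blind forecast of 2.02 Å for C5-N3 at the transition state is 0.19 Å shorter than the calculated value. On the breaking bond: the forecast of 2.12 Å for C5-C8 is 0.38 Å shorter than the calculated value. On the position of the saddle point: the blind forecast that the transition state would be late does not hold: the transition state is central.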